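`N[CH2:1][NH:9][N:2](O)[CH3:6]`

Three bonds have to be broken and one made: C1-H1, N2-N9 and C6-H6 break, and H1-H6 forms. The reactant `N[CH2:1][NH:9][N:2](O)[CH3:6]` carries the two hydrogen atoms at opposite ends of a four-atom chain. H1 stands on C1, the carbon that also bears the amino group. H6 stands on C6, the methyl carbon attached to N2, and N2 in turn bears the hydroxyl group. Between these carbons lie N9 and N2, joined by the bond that is to be cleaved. Once that bond is gone the chain falls into two pieces, and each carbon is drawn with a double bond to its nitrogen: C1-N9 rises to a double bond in `[H]/[N:9]=[CH:1]/N`, and C6-N2 rises to a double bond in `O[N:2]=[CH2:6]`. The two hydrogen atoms leave as `[H][H]`. At the saddle point the reacting atoms C1, H1, H6, C6, N2 and N9 form a ring of six atoms.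

For the energies a convention is needed: the level is B3LYP-D3(BJ)/def2-SVP in the gas phase and the energies are given in electronic energy, unless something else is named; a barrier is counted from the minimum at the reactant end of the path. The saddle point and the minima on both sides of it were optimised at that level alone; every other level enters as a single point on those structures. Two questions are then open for this one case. How high is the barrier for a step that gives up three bonds in a single passage? And how does the number differ when the dispersion term is left out, or when another level is applied to the same structures?

The shifts come before the barriers. On the dispersion term, at B3LYP-D3(BJ)/def2-SVP, in electronic energy, the D3(BJ) dispersion term moves the barrier, counted from the minimum at the reactant end of the path, by 0.1 kcal/mol, which counts as about the same. For the remaining level, set against B3LYP-D3(BJ)/def2-SVP, ωB97M-V/def2-TZVP//B3LYP-D3(BJ)/def2-SVP raises the barrier, counted from the minimum at the reactant end of the path, by 8.7 kcal/mol, both in electronic energy in the gas phase.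

As to the barriers themselves, with the saddle point and the minima on both sides kept as optimised at B3LYP-D3(BJ)/def2-SVP, the barrier in electronic energy above the minimum at the reactant end of the path in the gas phase comes to 64.8 kcal/mol at B3LYP-D3(BJ)/def2-SVP, 64.9 kcal/mol at B3LYP/def2-SVP and 73.5 kcal/mol at ωB97M-V/def2-TZVP.

The reaction energies are a separate matter. At the level of the geometry the calculation finds a reaction energy in electronic energy between the minima at the two ends of the path at B3LYP-D3(BJ)/def2-SVP in the gas phase that comes to -7.4 kcal/mol. Leaving out the dispersion term yields a reaction energy in electronic energy between the minima at the two ends of the path at B3LYP/def2-SVP//B3LYP-D3(BJ)/def2-SVP in the gas phase that comes to -9.0 kcal/mol. The third level returns a reaction energy in electronic energy between the minima at the two ends of the path at ωB97M-V/def2-TZVP//B3LYP-D3(BJ)/def2-SVP in the gas phase that comes to -1.6 kcal/mol.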